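What is the barrier of the step `Fc1c(F)c(F)c([N:8]=[N+:9]=[N-:4])c(F)c1F.C1CC1[C:6]#[CH:2]>>Fc1c(F)c(F)c(-[n:8]2[n:9][n:4][c:6](C3CC3)[cH:2]2)c(F)c1F`, and how does the number read from one level of theory to the next?

As drawn, N8 is the azide nitrogen that carries the pentafluorophenyl group, N9 is the central nitrogen and N4 is the terminal one. On the alkyne, C6 carries the cyclopropyl group and C2 carries the hydrogen. Two bonds must form, N8-C2 and N4-C6. The product holds a five-membered ring of three nitrogen atoms and two carbon atoms. As drawn, from left to right, this step is a 1,3-dipolar cycloaddition of an azide to an alkyne.

From these structures the forecaster reasoned that the pentafluorophenyl group should pull electron density out of the azide. It expected this to make the azide a better acceptor toward the occupied pi system of the alkyne. The forecaster argued that the cyclopropyl group on C6 should act as a mild donor. It expected such a donor to suit an electron-poor azide. The forecaster thought that the azide would have to bend and the alkyne would have to distort on the way to the saddle point, and it expected the two substituents to trim that cost. For the whole step, the forecaster reasoned that two pi bonds would give way to two new sigma bonds. It expected the new ring and the loss of the azide to make the step strongly exothermic.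

The question now is how high the saddle point stands. Unless the sentence names something else, read every energy as electronic energy at ωB97M-V/def2-TZVP on geometries from B3LYP-D3(BJ)/def2-SVP in the gas phase and every barrier as measured from the separated molecules. For this step the calculation gives a barrier of 18.1 kcal/mol at ωB97M-V/def2-TZVP//B3LYP-D3(BJ)/def2-SVP in the gas phase, in electronic energy, above the separated molecules. The blind forecast of 22.0 kcal/mol for the barrier in electronic energy above the separated molecules at ωB97M-V/def2-TZVP//B3LYP-D3(BJ)/def2-SVP in the gas phase lies 3.9 kcal/mol over the calculated value.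

Level after level on the same structures (the saddle point and the minima on both sides, from B3LYP-D3(BJ)/def2-SVP), the barrier in electronic energy above the separated molecules in the gas phase reads 12.2 kcal/mol at B3LYP-D3(BJ)/def2-SVP, 10.6 kcal/mol at B3LYP-D3(BJ)/6-31G(d), 12.4 kcal/mol at PBE0-D3(BJ)/def2-SVP, 20.5 kcal/mol at ωB97X-D/def2-TZVP and 18.1 kcal/mol at ωB97M-V/def2-TZVP. Taking them in turn, set against B3LYP-D3(BJ)/def2-SVP, B3LYP-D3(BJ)/6-31G(d)//B3LYP-D3(BJ)/def2-SVP lowers the barrier, counted from the separated molecules, by 1.6 kcal/mol; both barriers are in electronic energy in the gas phase. Next, set against B3LYP-D3(BJ)/def2-SVP, PBE0-D3(BJ)/def2-SVP//B3LYP-D3(BJ)/def2-SVP moves the barrier, counted from the separated molecules, by 0.2 kcal/mol: the two values count as about the same; both barriers are in electronic energy in the gas phase. Then, set against B3LYP-D3(BJ)/def2-SVP, ωB97X-D/def2-TZVP//B3LYP-D3(BJ)/def2-SVP raises the barrier, counted from the separated molecules, by 8.3 kcal/mol; both barriers are in electronic energy in the gas phase.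

The step leads to `Fc1c(F)c(F)c(-n2cc(C3CC3)nn2)c(F)c1F`. The path has a -60.0 kcal/mol reaction energy at B3LYP-D3(BJ)/def2-SVP in the gas phase, in electronic energy, between the minima at the two ends of the path. The step shows a -63.0 kcal/mol reaction energy at ωB97M-V/def2-TZVP//B3LYP-D3(BJ)/def2-SVP in the gas phase, in electronic energy, between the minima at the two ends of the path. The calculation adds a -71.2 kcal/mol reaction energy at ωB97M-V/def2-TZVP//B3LYP-D3(BJ)/def2-SVP in the gas phase, in electronic energy, between the separate, relaxed molecules of the two sides. The blind forecast of -58.0 kcal/mol for the reaction energy in electronic energy between the separate, relaxed molecules of the two sides at ωB97M-V/def2-TZVP//B3LYP-D3(BJ)/def2-SVP in the gas phase lies 13.2 kcal/mol over the calculated value.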